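A: Read the structure `O=CO[CH2:1][CH:7]=O` as drawn. C1 carries H1, a formyloxy group through oxygen, and the aldehyde carbon C7. C7 carries H7 and its carbonyl oxygen.

B: And the product side is `[H][H]` beside `O=C=COC=O`. Which bonds have to change?

A: C7-H7 breaks, C1-H1 breaks, and H7-H1 forms. C7-C1 rises to a double bond. The reacting atoms C1, H1, H7 and C7 make a ring of four atoms at the saddle point.

B: What would one say from the drawing alone?

A: The forecaster reasoned that loss of dihydrogen through such a small ring should be costly. It reasoned that the oxygen substituent on C1 could help the developing double bond, and that the functional and the zero-point correction should bring the barrier down somewhat. The forecaster pictured H7 leaving like a hydride, helped by acylium-like character at C7. It therefore expected C7-H7 to be strongly stretched, with the H7-H1 contact already fairly short. The forecaster concluded that C7-H7 would be further along than H7-H1 at the saddle point.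

B: Then to the computed structure.

The energies at B97-D3/def2-mSVP are electronic energies with zero-point energy in the gas phase, each side as the set optimised it, the molecules of a side together as one complex: the energies and the saddle point come from the data set of Grambow, Pattanaik and Green, which checked that the motion of the imaginary mode fits the bonds that change and reports no path followed down from the saddle point. Ours, at B3LYP-D3(BJ)/def2-SVP on the set's geometries, are the bond orders (Wiberg, IAO basis), the IAO charges and any energy named at that level.

A: The reactant has a C7-H7 distance of 1.12 Å in the reactant and a C1-H1 distance of 1.10 Å. The optimised saddle point shows 1.01 Å for H7-H1 and 1.37 Å for C7-H7 and 1.69 Å for C1-H1 at the transition state.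

B: How does that sit with the two lengths put forward?

A: For the new contact between the hydrogens, the forecast of 0.98 Å for H7-H1 is 0.03 Å shorter than the calculated value and counts as a hit. The forecast of 1.65 Å for C7-H7 is 0.28 Å longer than the calculated value.

B: Which of the two carbon-hydrogen bonds is the stretched one, then?

A: In the bond orders, the bond order of C7-H7 at the transition state, 0.47, is larger than that of C1-H1, 0.28.

B: How far has each bond come?

A: In shares of the change: C1-H1 stands at 69% of its change in bond order at the transition state, and H7-H1 stands at 35% of its change in bond order. At the transition state, H7-H1 is less advanced than C1-H1.

B: And the aldehyde bond?

A: C7-H7 stands at 48% of its change in bond order at the transition state. On that bond against the hydrogen-hydrogen bond: the blind forecast that C7-H7 would be further along than H7-H1 at the transition state has the numbers leaning in its favour: they put C7-H7 ahead, though not by enough on every measure for a firm call.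

B: Does H7 carry hydride charge anywhere?

A: The charges give H7 with a charge of 0.09 e in the reactant and H7 with a charge of 0.05 e at the transition state. Its partner is H1 with a charge of 0.16 e in the reactant and H1 with a charge of 0.14 e at the transition state.

B: Where does the saddle point stand between the two sides?

A: On average the three forming and breaking bonds stand at 51% of their change in bond order, and the transition state is central.

B: How high is it?

A: The calculation finds a 69.2 kcal/mol barrier above the reactant. As to the height, the blind forecast of 74.0 kcal/mol for the barrier lies 4.8 kcal/mol over the calculated value.

B: And the two sides against each other?

A: The step comes with a reaction energy of 25.7 kcal/mol. The way back has a reverse barrier of 43.5 kcal/mol above the products' complex.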